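What happens between this sulfine and this alkyne, atom by atom?

Start with the groups on the reacting atoms, as the reaction is drawn: `CCC/[CH:7]=[S+:1]/[O-:6].FC(F)(F)[C:2]#[C:8]C(F)(F)F>>CCC[C@@H:7]1[S:1][O:6][C:8](C(F)(F)F)=[C:2]1C(F)(F)F`. As drawn, from left to right, this step is a 1,3-dipolar cycloaddition of a sulfine (a thiocarbonyl oxide) to an alkyne.

In the sulfine, C7 carries a propyl chain and one hydrogen, and a double bond joins it to S1. S1 carries the formal positive charge and is joined to O6, which carries the formal negative charge. The reacting part of this molecule is the chain C7, S1, O6, with its two ends at C7 and O6.

The alkyne is symmetrical as drawn. A triple bond joins C2 and C8, and each of these two carbons carries one trifluoromethyl group and no hydrogen. The labels tell them apart: C2 is the carbon that meets C7, and C8 is the carbon that meets O6.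

Two bonds form in this step. C7-C2 joins the carbon end of the sulfine to one alkyne carbon, and O6-C8 joins its oxygen end to the other. C7-S1 drops to a single bond. C2-C8, a triple bond in the alkyne, is a double bond in the product. S1-O6 is drawn as a single bond on both sides of the arrow.

What is new in the product is a five-membered ring with sulfur and oxygen as neighbours and no formal charges. C7 is now a stereocentre that keeps its propyl chain and hydrogen, C8 bears O6 and its trifluoromethyl group, and C2 bears C7 and its trifluoromethyl group.

Barriers from the separated molecules, in electronic energy, in the gas phase, on geometries optimised at B3LYP-D3(BJ)/def2-SVP. This step's barrier reads 2.5 kcal/mol at B3LYP-D3(BJ)/def2-SVP and 11.6 kcal/mol at B3LYP-D3(BJ)/def2-TZVP, a move by +9.1 kcal/mol. Over 511 steps of the class, computed alike, that change has a median of +8.2 kcal/mol; its middle eight tenths run from +6.9 kcal/mol to +9.8 kcal/mol: this step lies inside that span. For a next step of this class computed alike: add the class's median to the barrier at B3LYP-D3(BJ)/def2-SVP and allow for 1.6 kcal/mol: so near the sum came to the barrier at B3LYP-D3(BJ)/def2-TZVP in eight of ten or more of these steps. For this step the sum is 10.7 kcal/mol and the barrier at B3LYP-D3(BJ)/def2-TZVP 11.6 kcal/mol: 0.9 kcal/mol apart, within the allowance.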